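Which groups sit on the reacting atoms in `CCS[C@@:8](C)([N@@H+:4](CCCc1ccccc1)[C@H]1CCc2ccccc2C[C@H]1O)[O-:7].[nH:1]1cccc[c:3]1=[O:9]>>c1ccc2C[C@@H](O)[C@H](CCc2c1)[N:4](CCCc1ccccc1)[C@:8](C)(SCC)[OH:7].c1[c:3]([n:1]ccc1)[OH:9]`? In the substrate, C8 bears the negatively charged oxygen O7 and the positively charged nitrogen N4, along with a methyl group and an ethylthio group. N4 carries H4, a phenylpropyl chain and a carbon of a fused ring system, and the neighbouring ring carbon bears a hydroxyl group. In the pyridone, N1 carries H1, and its ring neighbour C3 bears the carbonyl oxygen O9.

The change drawn is a proton relay through 2-pyridone that turns a zwitterionic tetrahedral adduct into the neutral one.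

Which bonds have to change? Two bonds form, O7-H1 and H4-O9, and two break, N4-H4 and N1-H1. In the first product O7 carries the former H1 as a hydroxyl group, and N4 is a neutral nitrogen with no hydrogen on it. In the second product O9 carries the former H4, and N1 bears no hydrogen.

What might one expect from these structures alone? The forecaster reasoned that the charge-separated substrate would lie very high in energy. It reasoned that neutralising both charges should release a lot of energy. The forecaster inferred an early transition state for the transfer of H4, with N4-H4 moderately stretched and H4-O9 long. The forecaster expected the barrier to call for only a small reorganisation of the atoms around the two protons.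

How long are the four bonds to hydrogen? In the reactant the calculation gives N4-H4 measuring 1.04 Å at the path's start and N1-H1 measuring 1.05 Å in the path's first minimum. The saddle point shows 1.15 Å for O7-H1 and 1.54 Å for H4-O9 and 1.09 Å for N4-H4 and 1.35 Å for N1-H1 in the transition structure. The forecast of 1.38 Å for H4-O9 ended up 0.16 Å too short. The guess of 1.17 Å for N4-H4 came out 0.08 Å too long. The products have O7-H1 measuring 0.99 Å in the path's last minimum and H4-O9 measuring 1.00 Å at the path's product end.

And how far has each bond changed at the saddle point? GFN2-xTB gave the Wiberg bond orders. On the two oxygen atoms that receive a proton, the transition state has a bond order of 0.50 for O7-H1 at the saddle point and a bond order of 0.16 for H4-O9. On the two nitrogen atoms that give one up, the optimised structure shows a bond order of 0.72 for N4-H4 and a bond order of 0.36 for N1-H1. The two carbon-oxygen bonds next to the transfers stand at a bond order of 1.16 for C8-O7 and a bond order of 1.40 for O9-C3.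

What does the climb to this saddle point cost?

The origin of energies and geometries is OrbMol v2, a neural network potential.

Barriers start from the starting minimum, as gas-phase free energy (Grimme's treatment of low modes, 1 atm and 298 K), unless noted; in that minimum the molecules lie together as a single complex. The calculation yields a barrier of 1.2 kcal/mol. The blind forecast of 3.0 kcal/mol for the barrier ended up 1.8 kcal/mol too high. A single starting conformer underlies the barrier.

Where does the step come out? For the neutral adduct and the hydroxypyridine, the balance is a reaction energy of -2.1 kcal/mol, between the two end minima, where the products lie together as one complex. At this level, and between these minima, the step releases less energy than the forecaster expected. The potential stands in for ωB97M-V/def2-TZVPD. A shift fitted to DFT on similar steps lowered the energy of the saddle point by three tenths of a kcal/mol.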